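Start with the bonds to be made and broken in `CCC[C:7]([C-:2](C#N)[N+:8](C1CC1)=[CH2:3])=[O:6]>>CCC[C:7]1=[C:2](C#N)[N:8](C2CC2)[CH2:3][O:6]1`. C3-O6 is the one new bond, and nothing is drawn as broken outright. On the left-hand side C3 is a methylene end, double-bonded to N8. N8 carries the cyclopropyl ring and a formal plus charge. C2 is bonded to N8, carries the cyano group and bears a formal minus charge. C7 is bonded to C2, holds the propyl chain and is double-bonded to O6. On the right-hand side C3 and O6 are joined. The drawn product holds a five-membered ring, and the formal charges are gone. The drawing asks for more than that one new bond. N8-C3 drops to a single bond. C7-O6 drops to a single bond. C2-C7 rises to a double bond. The cyano group stays on C2, and the cyclopropyl ring stays on N8. C7 keeps the propyl chain in the product, and O6 ends up bonded to both C3 and C7. The nitrogen N8 ends up bonded to C2, C3 and the cyclopropyl ring.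

As drawn, from left to right, this step is a ring closure of an acyl azomethine ylide to a 4-oxazoline.

From here on, the calculation takes over, and unless the sentence names something else, read every energy as electronic energy at B3LYP-D3(BJ)/def2-SVP in the gas phase and every barrier as measured from the minimum at the reactant end of the path. Likewise, bond orders are Wiberg bond orders in the IAO basis and charges are IAO charges. Follow C3 and O6 along the path, beginning where at 2% of the stretch of the path in which the bonds change, the electronic energy at B3LYP-D3(BJ)/def2-SVP in the gas phase is 7.5 kcal/mol above the minimum at the reactant end of the path, with C3-O6 at 2.45 Å (bond order 0.14).

Where does the transition state lie? The transition state lies at 47% of the stretch of the path in which the bonds change. How high does the path go at that transition state? The calculation gives a 9.4 kcal/mol barrier in electronic energy above the minimum at the reactant end of the path at B3LYP-D3(BJ)/def2-SVP in the gas phase, with a 7.6 kcal/mol barrier in electronic energy above the minimum at the reactant end of the path at ωB97M-V/def2-TZVP//B3LYP-D3(BJ)/def2-SVP in the gas phase beside it. How do C3 and O6 stand at that transition state? At 47% of the stretch of the path in which the bonds change, the electronic energy at B3LYP-D3(BJ)/def2-SVP in the gas phase is 9.4 kcal/mol above the minimum at the reactant end of the path, with C3-O6 at 2.04 Å (bond order 0.36). How far has the bond change come there? Judged by how far the bond change has come at the transition state, 33% (under 40% early, over 60% late), the transition state is early; the per cent of the stretch says where it lies on the way, which is another measure. By which point on the stretch has C3-O6 made half of its change? C3-O6 has made half of its change by 61% of the stretch of the path in which the bonds change. Along the path the bonds change in one stage.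

Look again at C3 and O6, where at 99% of the stretch of the path in which the bonds change, the electronic energy at B3LYP-D3(BJ)/def2-SVP in the gas phase is 1.1 kcal/mol below the minimum at the reactant end of the path, with C3-O6 at 1.50 Å (bond order 0.86). From the point at 99% of that stretch the energy has 2.2 kcal/mol yet to fall to the minimum at the product end of the path. Overall the step comes to a -3.3 kcal/mol reaction energy in electronic energy between the minima at the two ends of the path at B3LYP-D3(BJ)/def2-SVP in the gas phase.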